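Notes to self on what "the barrier" means for this step.

The reaction as drawn: `[N+](c1c(cccc1)Cn1c(n[c:2](c1CC(O)=O)[Cl:5])CCCC)([O-])=O.C1[NH:6]CCC1>>C1CC[NH+:6](C1)[c:2]1c(CC(O)=O)n(Cc2ccccc2[N+]([O-])=O)c(n1)CCCC.[Cl-:5]`. C2 is a carbon of a five-membered ring with two nitrogens, and it carries Cl5. One ring neighbour of C2 is a nitrogen; the other is a ring carbon bearing a methylene with the carboxylic acid group. The second ring nitrogen carries a benzyl group with a nitro group in the ortho position, and the carbon between the two ring nitrogens carries a butyl chain. N6 is the nitrogen of the pyrrolidine, a five-membered ring, and it carries one hydrogen. C2-N6 forms and C2-Cl5 breaks. In the product N6 keeps its hydrogen and bears a positive charge, beside a chloride ion.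

The step is an attack of a neutral amine on a heteroaryl carbon that bears chlorine.

How high is the saddle point of this step? What happens to that height when electronic energy gives way to free energy? And how far does it move with the zero of the count?

To put numbers on this: gas-phase electronic energy is meant, counted from the separated molecules, save where noted. The neural network potential OrbMol v2 yielded the energies and coordinates.

For the saddle point the calculation yields a 28.4 kcal/mol barrier, in electronic energy, above the isolated molecules. One initial conformer lies behind the barrier.

Next kind of energy: free energy, with the low modes treated after Grimme. Under that treatment each vibration's entropy lies between that of a harmonic oscillator and that of a free rotor, the softer the vibration the closer to the rotor, while zero-point energy and enthalpy stay harmonic. On the scale of free energy (298 K, 1 atm, Grimme's treatment of low modes), the barrier from the isolated molecules stands 15.0 kcal/mol higher than in electronic energy. The step then stands at a 43.4 kcal/mol barrier, in free energy, above the separate molecules.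

Now the zero of the count. Two partners offer two candidates: the separate molecules, or the minimum that the two form with each other. From the complex of both partners the electronic barrier is 8.4 kcal/mol higher than from the separate molecules. That gives a 36.8 kcal/mol barrier, in electronic energy, above the complex of both partners. Beside it stands a 38.6 kcal/mol barrier, in free energy, above the complex of both partners.

The step has a -17.9 kcal/mol reaction energy, in electronic energy, between the two end minima, with the products still together as an ion pair (counted from the reactants' complex, not from the separated molecules). The potential mimics ωB97M-V/def2-TZVPD. The energy of the saddle point was lowered by three tenths of a kcal/mol, to match DFT on like steps.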